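Let's begin with the groups that sit at the reacting atoms, and you can read them straight off the reaction as drawn: `[CH:7]#[N+:8][NH-:3].COc1ccc(S(=O)(=O)[C:2]#[N:4])cc1>>COc1ccc(S(=O)(=O)[c:2]2[nH:3][n:8][cH:7][n:4]2)cc1`. As drawn, from left to right, this step is a 1,3-dipolar cycloaddition of a nitrile imine to a nitrile. What do you have on the left? The nitrile imine is a chain of three atoms: C7, N8 and N3. C7 carries one hydrogen and a triple bond to N8. N8 bears a formal positive charge, and N3, bonded to N8, bears a formal negative charge and one hydrogen. In the other molecule, the cyano group, with C2 triple-bonded to N4, stands on the sulfur of a sulfonyl group. That sulfur also carries a benzene ring, with a methoxy group para to the sulfur. N4 has no substituent at all. And on the right? You have one molecule, with a five-membered ring of three nitrogens and two carbons, and no formal charges anywhere. Which bonds are new? Two bonds form: C7-N4 closes one side of the ring, and N3-C2 closes the other. Which are gone? You can point to no pair of labelled atoms that lose their link. C7-N8 is a triple bond on the left and can be drawn as a double bond in the ring, and N4-C2 likewise. The energies are electronic, in the gas phase; one set of geometries, optimised at B3LYP-D3(BJ)/def2-SVP, serves both levels; each reaction energy is taken between the separate, relaxed molecules of the two sides. At B3LYP/def2-SVP this step's reaction energy is -87.0 kcal/mol; at B3LYP-D3(BJ)/def2-SVP it is -91.9 kcal/mol: a shift of -4.9 kcal/mol. In this class, with 63 steps counted, the shift has its median at -6.2 kcal/mol; -7.2 kcal/mol to -4.5 kcal/mol holds eight of ten; among those counted, this step lies inside that span. For a further step of this class, its reaction energy at B3LYP/def2-SVP less 6.2 kcal/mol stands for the one at B3LYP-D3(BJ)/def2-SVP; 1.7 kcal/mol is the margin, as far as that span reaches from the median; the margin is on the shift between the two levels alone, not on how accurate either level is. Applied to this step, the rule turns -87.0 kcal/mol into -93.2 kcal/mol (less 6.2 kcal/mol); at B3LYP-D3(BJ)/def2-SVP the calculation gives -91.9 kcal/mol; the difference, 1.3 kcal/mol, is inside the margin.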